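The one bond to make in `[CH:7]1C[C@@H](c2c(N1)cc(cc2Cl)Cl)C(OCc1ccccc1)=O.[CH2:3]=[CH:5]C(OC)=O>>c12c(N[C@H:7]([CH2:3][CH:5]C(=O)OC)C[C@@H]2C(OCc2ccccc2)=O)cc(cc1Cl)Cl` is C7-C3, and no bond has to break. C3-C5 becomes a single bond. As drawn, the step is an addition of a carbon radical to an alkene with an acceptor group.

Look at the atoms involved. C7 is the radical carbon of the substrate, and it sits in a six-membered ring. It is bonded to the ring nitrogen, which carries a hydrogen, and to a ring methylene. The next ring carbon along bears the benzyl ester, and the ring is fused to a benzene ring with two chlorines. On the other partner, C3 is the methylene end of the methyl acrylate, and C5 carries one hydrogen and the methyl ester group. In the product, C5 is the radical carbon, right beside that ester, and C7 has gained the new side chain.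

That leaves some plain questions. How far apart are C7 and C3 in the transition state? How much has C3-C5 stretched there? How high does the barrier lie, and where does the step end?

The optimised transition state has C7-C3 of length 2.29 Å at the saddle and C3-C5 at 1.36 Å in the transition state. For comparison, the alkene in the reactants has a C3-C5 length of 1.33 Å at the path's start. The product shows C3-C5 of length 1.48 Å at the product end of the path and C7-C3 at 1.55 Å in the path's last minimum.

Now the energies: gas-phase free energy (1 atm, 298 K, low modes treated after Grimme) is meant, counted from the partners' complex. A neural network potential named OrbMol v2 produced energies and structures. For this addition the calculation returns a barrier of 6.9 kcal/mol. The step as a whole comes out with a reaction energy that comes to -14.0 kcal/mol from the first minimum to the last. A single arrangement and conformer of the partners was followed, and a lower one is not ruled out. The potential mimics ωB97M-V in def2-TZVPD.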